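The groups at the reacting atoms can be read straight off the drawing: `Brc1ccc([C:1]([CH:7]=[C:10]=[O:5])=[O:6])cc1.C[C:8]#[C:2]C>>C[c:8]1[o:6][c:1](-c2ccc(Br)cc2)[cH:7][c:10](=[O:5])[c:2]1C`. On the left stands `[O:5]=[C:10]=[CH:7][C:1](=[O:6])c1ccc(Br)cc1`. Its chain runs from an aryl ring through C1, which carries O6 as a ketone oxygen, to C7, which carries one hydrogen, and on to C10, the ketene carbon, which carries O5. The aryl group on C1 is a phenyl ring with a bromine para to the point of attachment. C10 has no substituent beyond O5 and C7. Beside the ketene stands `C[C:8]#[C:2]C`, a four-carbon alkyne: C8 and C2 are its two triple-bonded carbons, and each bears one methyl group and nothing else. The two ends of the alkyne are alike as drawn, and the labels alone tell them apart. On the right stands the product, `Cc1oc(-c2ccc(Br)cc2)cc(=O)c1C`.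

As drawn, from left to right, this step is a [4+2] cycloaddition of an alpha-oxoketene with an alkyne to a 4H-pyran-4-one.

The ring of the product has six members, one oxygen and five carbons. The ketene supplies O6, C1, C7 and C10, and the alkyne supplies C8 and C2. Two bonds form: O6-C8 joins the ketone oxygen to one alkyne carbon, and C10-C2 joins the ketene carbon to the other. No bond breaks as drawn. O6-C1 drops to a single bond, C7-C10 drops to a single bond, C1-C7 rises to a double bond, and C8-C2 goes from triple to double. In the product C8 bears O6, C2 and its methyl group, while C2 bears C8, C10 and its methyl group. C10 carries O5 as the ring's carbonyl oxygen, with C7 and C2 as its neighbours. C1 bears the aryl group, O6 and C7, and the hydrogen stays on C7. The two methyl groups end on adjacent ring carbons, one next to the ring oxygen and the other next to the carbonyl carbon. The aryl group ends on the other carbon next to the ring oxygen. How far have O6-C8 and C10-C2 come at the saddle point of this step?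

At B3LYP-D3(BJ)/def2-SVP in the gas phase: electronic energies, counted from the complex of the two partners; a bond's progress is the share made of its change in Wiberg bond order between the path's two ends. This step's barrier is 20.8 kcal/mol and its reaction energy -53.4 kcal/mol. The saddle point in numbers: O6-C8 2.40 Å (bond order 0.10) and C10-C2 1.87 Å (bond order 0.47). There the two forming bonds have come 28% of their way on the mean; in its class, 102 steps computed alike, the median is 24% and eight of ten lie between 15% and 27%: this step lies at the upper edge of that span, within a point of its end. Halved at the median of their reaction energies, -58.8 kcal/mol, these steps show a median of 21% at the saddle points of the more downhill half and of 26% in the other half: in this class the bonds have come less far at the saddle points of the more downhill steps; this step is of the less downhill half. Over 116 classes computed alike the classes' saddle points lie at a median of 27% in the most downhill third of the classes, by their median reaction energies (-107.7 kcal/mol to -31.9 kcal/mol), of 40% in the middle third and of 51% in the third at the uphill end (-6.0 kcal/mol to +37.8 kcal/mol); this step's class, at -58.8 kcal/mol, stands in the first third; for related steps textbooks know this direction, the more downhill the earlier the saddle point, as the Hammond postulate. Over the steps of this step's class the bond in O6-C8's place is the further along at the saddle point in 0 of every 100, the one in C10-C2's place in 81; in 19 the two are level or no call can be made; in this step C10-C2 is the further along. In this step's class the bonds have come within 9 points of the class's median in eight of ten or more of the steps: so much to allow for on a next step of the class; less far the more downhill that next step is.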